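In `C[C:5]1=[C:10](c2cccnc2)[O:7][C:2](=[O:6])[C:8]1=[O:4]` five atoms make up one ring: C5, C10, O7, C2 and C8. C5 carries a methyl group and is joined by a double bond to C10. C10 carries a pyridyl group, attached through a carbon meta to the ring nitrogen, and is also bonded to the ring oxygen O7. O7 links C10 to the carbonyl carbon C2, which makes this part of the ring an enol ester. C2 holds the exocyclic oxygen O6 and is bonded directly to C8, a ketone carbon with its oxygen O4, so the two carbonyl groups stand next to each other. C8 closes the ring through its bond to C5. Apart from O6, the only neighbours of C2 are O7 and C8.

The reaction as drawn is `C[C:5]1=[C:10](c2cccnc2)[O:7][C:2](=[O:6])[C:8]1=[O:4]>>C[C:5]([C:10](c1cccnc1)=[O:7])=[C:8]=[O:4].[C-:2]#[O+:6]`. One reactant gives two products. Two bonds break and none forms. O7-C2 and C2-C8 are the two ring bonds at C2, and their loss releases C2 and O6 as carbon monoxide, `[C-:2]#[O+:6]`. C2-O6 rises to a triple bond. The other four ring atoms stay in one open chain, `C[C:5](=[C:8]=[O:4])[C:10](=[O:7])c1cccnc1`. O7-C10 rises to a double bond, and C10 is now the carbon of a ketone that bears the pyridyl group. C5-C10 drops to a single bond. C8-C5 rises to a double bond, and C5, C8 and O4 form the cumulated double bonds of a ketene. As drawn, the methyl group stays on C5 and the pyridyl group stays on C10 across the reaction. How high is the barrier to this fragmentation?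

Each number in a solvent rests on single points at the gas-phase geometries, in electronic energy at B3LYP-D3(BJ)/def2-SVP, and is set against the gas phase; the barrier is counted from the minimum at the reactant end of the path; up to 0.5 kcal/mol counts as about the same. The calculation finds a barrier of 35.1 kcal/mol in the gas phase for this step. With the conductor-like model, acetonitrile raises the barrier by 2.9 kcal/mol; toluene raises it by 1.6 kcal/mol. With SMD, acetonitrile raises the barrier by 4.3 kcal/mol; toluene raises it by 2.8 kcal/mol. The two continuum models part most for acetonitrile: SMD gives a barrier 1.4 kcal/mol higher than the conductor-like model. The charges are IAO charges. The labelled atoms are the carbons C2, C5, C8 and C10, the ring oxygen O7 and the carbonyl oxygens O4 and O6; at them O7-C2 and C2-C8 break, O7-C10 rises to a double bond, C8-C5 rises to a double bond, C5-C10 drops to a single bond and C2-O6 rises to a triple bond. At the transition state the labelled atoms bear about as much charge, signs aside, as at the reactant end of the path. In every 100 steps computed alike whose labelled atoms bear about as much charge, signs aside, at the transition state, acetonitrile in the conductor-like model lowers the barrier in 51, raises it in 16 and leaves it about the same in 33: this step belongs to the 16 with the higher barrier; in SMD acetonitrile raises this step's barrier.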